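`C[Si](C)(C)OC[CH2:7][C:4](=O)[N:2]=[N+:8]=[N-:1]>>C[Si](C)(C)OC[CH2:7][N:2]=[C:4]=O.[N:8]#[N:1]` and `CN(C)C(=O)C[CH2:7][C:4](=O)[N:2]=[N+:8]=[N-:1]>>CN(C)C(=O)C[CH2:7][N:2]=[C:4]=O.[N:8]#[N:1]`.

One class holds both reactions shown: taken from left to right as drawn, either one is a Curtius rearrangement.

One group separates the two structures: a trimethylsiloxy group in the trimethylsiloxy member, a dimethylcarbamoyl group in the dimethylcarbamoyl member. On the left-hand side of each reaction stands a single molecule, an acyl azide, in which the carbonyl carbon C4 is bonded to the methylene carbon C7 and to N2, the inner end of the azide chain N2, N8, N1. On the right-hand side stand two molecules: an isocyanate and dinitrogen, the dinitrogen consisting of N8 and N1. The right-hand side has one bond that the left-hand side lacks, C7-N2, and two bonds of the left-hand side are gone, C7-C4 and N2-N8. C4-N2, drawn single on the left, is drawn double on the right; N8-N1, drawn double on the left, is drawn triple on the right. The changed group stands further off from these atoms: it is attached to an unlabelled methylene carbon, and that carbon is bonded to C7. On the left-hand side C7 carries C4 at its other end; on the right-hand side it carries N2.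

Neither the kind of energy nor the medium changes: each number is an electronic reaction energy in the gas phase; lower means further towards the negative; at 1.0 kcal/mol or less apart, two reaction energies are too close to call; a reaction energy is, for both members, the difference between the separate, relaxed molecules of the two sides, left-hand side subtracted from right-hand side; at neither level is a structure relaxed again: reactants and products stand as optimised at B3LYP-D3(BJ)/def2-SVP.

The trimethylsiloxy member has a reaction energy of -44.7 kcal/mol at B3LYP-D3(BJ)/def2-SVP, the dimethylcarbamoyl member one of -42.4 kcal/mol: a difference of 2.3 kcal/mol, and the trimethylsiloxy member lies lower.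

At ωB97M-V/def2-TZVP the trimethylsiloxy member shows a reaction energy of -53.7 kcal/mol, the dimethylcarbamoyl member one of -51.5 kcal/mol: the trimethylsiloxy member is lower in reaction energy by 2.2 kcal/mol.

The dimethylcarbamoyl member's reaction energy less the trimethylsiloxy member's equals the energy of an exchange on paper, in which the dimethylcarbamoyl member's reaction runs forwards and the trimethylsiloxy member's backwards.

Putting ωB97M-V/def2-TZVP in place of B3LYP-D3(BJ)/def2-SVP shifts the trimethylsiloxy member's reaction energy by -9.0 kcal/mol and the dimethylcarbamoyl member's by -9.1 kcal/mol: the difference goes from +2.3 kcal/mol to +2.2 kcal/mol, a change of 0.1 kcal/mol.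

Within the class (297 counted pairs from 203 reactions), the median sizes are 9.1 kcal/mol for the shift of a reaction energy and 0.2 kcal/mol for the change of a difference; in eight pairs out of ten the change stays at 0.5 kcal/mol or less; ranking is possible at B3LYP-D3(BJ)/def2-SVP for 148 pairs: at ωB97M-V/def2-TZVP the ranking comes out the same in 135, opposite in none, too close to call in 13; that count includes this pair.

If the pair is a new one of this class, take the difference at ωB97M-V/def2-TZVP to be its value at B3LYP-D3(BJ)/def2-SVP: within 0.5 kcal/mol of that value eight times out of ten; in 135 of the 148 ranked pairs the lower member stays the same; one reaction energy alone shifts by 9.1 kcal/mol in the median, at least double the 0.2 kcal/mol of a difference; whether either level is right in itself, these counts do not say.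

This pair: a change of 0.1 kcal/mol in the difference, within the 0.5 kcal/mol that covers eight pairs in ten; and the trimethylsiloxy member keeps the lower reaction energy from B3LYP-D3(BJ)/def2-SVP to ωB97M-V/def2-TZVP.

How often such an estimate holds was counted on some computed cases of the class; for further cases it may hold less often.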